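`C/[N:9]=[N+:2](\C)[N-:8]C(=O)C(F)(F)F.c1cncc([C:6]#[CH:1])c1`

The ring of reacting atoms at the saddle point of this step has five members, N9, N2, N8, C1 and C6, and the step is drawn as `C/[N:9]=[N+:2](\C)[N-:8]C(=O)C(F)(F)F.c1cncc([C:6]#[CH:1])c1>>C[N:9]1[N:2](C)[N:8](C(=O)C(F)(F)F)[CH:1]=[C:6]1c1cccnc1`. The molecule `C/[N:9]=[N+:2](\C)[N-:8]C(=O)C(F)(F)F` is a chain of three nitrogen atoms: N9 and N2 each carry a methyl group, N2 bears the formal positive charge, and N8 bears the formal negative charge and the trifluoroacetyl group. The molecule `[CH:1]#[C:6]c1cccnc1` has a terminal triple bond: C1 carries a hydrogen, and C6 is joined to the pyridine ring. The step drawn here, read from left to right, is a 1,3-dipolar cycloaddition of an azimine to an alkyne. N9-C6 forms and N8-C1 forms, which joins the two ends of the nitrogen chain to the two alkyne carbons. N9-N2 drops to a single bond, and C6-C1, drawn triple on the left, is drawn double on the right. The product, `C[N:9]1[C:6](c2cccnc2)=[CH:1][N:8](C(=O)C(F)(F)F)[N:2]1C`, holds a ring of three nitrogen and two carbon atoms, with the pyridine ring on C6, next to N9, and the trifluoroacetyl group on N8, next to C1.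

The saddle point and the minima on both sides were optimised at B3LYP-D3(BJ)/def2-SVP, in the gas phase. Every other level here is a single point on those geometries: B3LYP-D3(BJ)/6-31G(d) and B3LYP-D3(BJ)/def2-TZVP. How high is the barrier at the geometry's own level? What does each single point give for this saddle point? And how far does each stand from the geometry's own level?

For the energies that follow, barriers are counted from the separated molecules; unless something else is named they are given in electronic energy, in the gas phase, at B3LYP-D3(BJ)/def2-SVP. At the saddle point the calculation finds a barrier in electronic energy above the separated molecules at B3LYP-D3(BJ)/def2-SVP in the gas phase that comes to 4.9 kcal/mol. The first single point brings a barrier in electronic energy above the separated molecules at B3LYP-D3(BJ)/6-31G(d)//B3LYP-D3(BJ)/def2-SVP in the gas phase that comes to 4.3 kcal/mol. The second single point brings a barrier in electronic energy above the separated molecules at B3LYP-D3(BJ)/def2-TZVP//B3LYP-D3(BJ)/def2-SVP in the gas phase that comes to 10.7 kcal/mol.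

Now the step as a whole, from the two molecules on the left to the product on the right. Its energy appears as a reaction energy in electronic energy between the separate, relaxed molecules of the two sides at B3LYP-D3(BJ)/def2-SVP in the gas phase that comes to -65.3 kcal/mol. The first single point yields a reaction energy in electronic energy between the separate, relaxed molecules of the two sides at B3LYP-D3(BJ)/6-31G(d)//B3LYP-D3(BJ)/def2-SVP in the gas phase that comes to -64.5 kcal/mol. The second single point yields a reaction energy in electronic energy between the separate, relaxed molecules of the two sides at B3LYP-D3(BJ)/def2-TZVP//B3LYP-D3(BJ)/def2-SVP in the gas phase that comes to -54.9 kcal/mol.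

What remains is the difference between each single point and the geometry's own level, for the barrier alone. For the first single point, going from B3LYP-D3(BJ)/def2-SVP to B3LYP-D3(BJ)/6-31G(d)//B3LYP-D3(BJ)/def2-SVP, in electronic energy in the gas phase, moves the barrier, counted from the separated molecules, by 0.6 kcal/mol, which counts as about the same. For the second, going from B3LYP-D3(BJ)/def2-SVP to B3LYP-D3(BJ)/def2-TZVP//B3LYP-D3(BJ)/def2-SVP, in electronic energy in the gas phase, raises the barrier, counted from the separated molecules, by 5.8 kcal/mol.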